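What does this nitrile imine become, bond by bond, and what sits at the atoms that react?

Begin with the groups in the drawing: `CO[C:8]([N-:9][N+:3]#[C:7]C)=[C:4](C)[CH3:1]>>CO/[C:8](=[N:9]/[N:3]=[CH:7]/C)[C:4](C)=[CH2:1]`. On the left, C7 stands at the end of the nitrile imine and carries a methyl group; N3 carries a formal positive charge and N9 a formal negative one. N9 is bonded to C8, which bears a methoxy group and is double-bonded to C4. C4 bears two methyl groups, and C1 is the carbon of one of them, with H1 among its three hydrogens.

As drawn, from left to right, this step is a [1,6] shift of hydrogen from a methyl group, cis to the dipole on the far carbon of the vinyl group, to the nitrile carbon of an N-vinyl nitrile imine, giving an azine. This shift is one of two rival steps of this nitrile imine, and this calculation does not show it to beat the other, ring closure to a 4H-pyrazole; with an alkoxy group on its inner carbon the product has an azine's skeleton, but strictly it is a hydrazonate ester.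

Each side of the step is one molecule. The new bond on the product side is H1-C7, and the bond that is gone is H1-C1. On the right, C7 bears the former H1 beside its methyl group, and N3-C7, drawn triple on the left, is drawn double. C1 is a terminal methylene with two hydrogens, and C1-C4 rises to a double bond. C4-C8 drops to a single bond, and C8-N9 rises to a double bond. The product carries formal charges on neither nitrogen: it is a neutral chain with two carbon-nitrogen double bonds, C8-N9 and N3-C7, and a carbon-carbon double bond at its methylene end.

All energies are electronic energies in the gas phase; a reaction energy is the difference between the reactant and the product, each at its lowest located minimum; the two levels differ in how the energy is computed, not in the structures: the geometries are those of B3LYP-D3(BJ)/def2-SVP. The reaction energy of this step is -27.9 kcal/mol at B3LYP-D3(BJ)/def2-SVP, -34.7 kcal/mol at ωB97M-V/def2-TZVP, a shift of -6.8 kcal/mol. For this class (99 counted steps), shifts run from -8.6 kcal/mol to -5.9 kcal/mol in eight cases of ten, with a median of -7.2 kcal/mol; among those counted, this step lies inside that span. For a further step of this class, the class's rule gives that step's reaction energy at ωB97M-V/def2-TZVP as the one at B3LYP-D3(BJ)/def2-SVP less 7.2 kcal/mol, allowing 1.4 kcal/mol, that span's farthest reach from its median; that margin is on the change of level alone. On this step: -27.9 kcal/mol less 7.2 kcal/mol gives -35.1 kcal/mol, against -34.7 kcal/mol at ωB97M-V/def2-TZVP, 0.4 kcal/mol away, inside the margin; if the 7.2 kcal/mol is left out, the gap comes to 6.8 kcal/mol.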